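I start with what the forecaster had in front of it. It had the structures, the list of bonds that change, the level and the medium. It had no number from the calculation: no energy, no length, no bond order. I read the same drawing. Here is the step: `C[C:4]1=[CH:8][C@@H:6]2[O:10][C:3](=O)[C@H:2]1[C:1](C(F)(F)F)=[CH:7]2>>C[c:4]1[cH:8][cH:6][cH:7][c:1](C(F)(F)F)[cH:2]1.O=[C:3]=[O:10]`.

On the left I count a six-membered carbon ring: C2, C4, C8, C6, C7, C1. C4-C8 and C1-C7 are drawn double. A methyl group stands on C4. A trifluoromethyl group stands on C1. C2 and C6 each carry one hydrogen, and they sit at opposite corners of the ring. A bridge links them. C6 holds O10, O10 holds C3, and C3 holds C2. C3 bears a carbonyl oxygen as well. On the right the same six carbons form a benzene ring, with both groups still attached. C3 and its two oxygens stand apart as carbon dioxide. Two bonds break: C2-C3 and C6-O10.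

As drawn, from left to right, this step is a retro-Diels-Alder loss of carbon dioxide from the bicyclic adduct of a 2-pyrone and an alkyne.

Now the forecast. The forecaster reasoned that the product side would lie very far below the reactant. So the transition state should be early. The two breaking bonds should be stretched only moderately at that point. The forecaster judged C6-O10 to be the polar bond. It expected negative charge to gather on O10 and positive charge on C6. The new ring should stabilise that charge, so C6-O10 should run ahead. The forecaster thought C2-C3 would be stiffer and would lag. It reasoned that C2-C3 would be stretched less relative to its product end. C2-C3 should start from a longer equilibrium length and should end slightly longer in absolute terms. The forecaster argued that a concerted loss of carbon dioxide would be aided by the new ring. It inferred its barrier from that.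

Now the calculation. I begin at the reactant. The optimised structure there has C2-C3 at 1.55 Å at the reactant end of the path and C6-O10 at 1.47 Å. Those are my two reference lengths.

I move to the saddle point. It carries a single imaginary frequency of 556i cm-1. One mode, one crossing. I take the carbon-carbon bond. The transition state has C2-C3 at 1.74 Å at the transition state. The forecast of 2.15 Å for C2-C3 is 0.41 Å longer than the calculated value. Now the carbon-oxygen bond. Here the structure has C6-O10 at 1.94 Å. The forecast of 2.05 Å for C6-O10 is 0.11 Å longer than the calculated value and counts as a hit. The guess that C2-C3 would be the longer of the two bonds at the transition state does not hold.

What moves across the saddle? Of the stretching of the two breaking bonds in the imaginary mode, C2-C3 makes up 45%, and of the stretching of the two breaking bonds in the imaginary mode, C6-O10 makes up 55%.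

Next I ask how far each bond has come. Charges are IAO charges and bond orders are Wiberg bond orders in the IAO basis, at B3LYP-D3(BJ)/def2-SVP. I look at the ring. It has a C4-C8 bond order of 1.65 at the transition state and a C1-C7 bond order of 1.69, the two bonds drawn double on the left. Their neighbours in the ring show a C8-C6 bond order of 1.20 and a C6-C7 bond order of 1.15. In the departing fragment I find an O10-C3 bond order of 1.40.

Now the breaking bonds. The bond order of C2-C3 at the transition state, 0.65, is larger than that of C6-O10, 0.44. I turn those orders into progress. C2-C3 stands at 28% of its change in bond order at the transition state, and C6-O10 stands at 50% of its change in bond order. C6-O10 is further along than C2-C3 at the transition state. On average the two breaking bonds stand at 39% of their change in bond order at the transition state. The blind forecast that the transition state would be early holds: the transition state is early. Along the path the bonds change in one stage.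

One question remains: the height of the path. Barriers are counted from the minimum at the reactant end of the path; unless something else is named they are given in electronic energy, in the gas phase, at ωB97M-V/def2-TZVP//B3LYP-D3(BJ)/def2-SVP. For the whole step the calculation gives a reaction energy in electronic energy between the minima at the two ends of the path at ωB97M-V/def2-TZVP//B3LYP-D3(BJ)/def2-SVP in the gas phase that comes to -46.4 kcal/mol. The climb to the transition state comes out as a barrier of 19.9 kcal/mol in electronic energy above the minimum at the reactant end of the path at ωB97M-V/def2-TZVP//B3LYP-D3(BJ)/def2-SVP in the gas phase. The blind forecast of 27.0 kcal/mol for the barrier in electronic energy above the minimum at the reactant end of the path at ωB97M-V/def2-TZVP//B3LYP-D3(BJ)/def2-SVP in the gas phase lies 7.1 kcal/mol over the calculated value.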